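The forecaster saw the structures of this one step and the two bonds marked to change; it saw no number of the calculation. The reaction as drawn is `C([N:8]1C[C@@H](COc2c(C)nccc2)OCCC1)c1ccc(Cl)cc1.C[CH2:3][Br:2]>>Cc1ncccc1OC[C@@H]1C[N@@+:8](Cc2ccc(Cl)cc2)([CH2:3]C)CCCO1.[Br-:2]`. The substrate carries a seven-membered ring holding one nitrogen and one oxygen. The ring nitrogen, N8, bears a benzyl group with a para chlorine. In bromoethane, C3 is the methylene carbon bonded to Br2. N8-C3 forms and C3-Br2 breaks. In the products N8 has four carbon neighbours and a formal positive charge, and bromide stands apart as an anion. The drawing shows a halide displacement at carbon by a tertiary amine.

From these structures the forecaster reasoned that two neutral molecules would become a cation and an anion. It expected the new charges to have only the attraction within the separating pair to support them. The forecaster thought N8 a reasonably good nucleophile, and it expected the para chlorine to reduce the electron density there slightly. The forecaster expected the methyl group on C3 to raise the barrier. It also expected attractive contacts between the large substrate and the ethyl group, the emerging bromide and the positive centre to lower the apparent barrier. The forecaster judged these influences together and concluded on one figure for the barrier. For C3-Br2 it expected a marked stretch at the saddle point, since bromide should be largely formed there. For N8-C3 it expected a length clearly beyond that of a finished bond and well inside a van der Waals contact.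

A neural network potential named OrbMol v2 provided the energies and geometries. On the energy side, barriers start from the separate molecules, as gas-phase electronic energy, where nothing else is named. The step has a 24.5 kcal/mol barrier. The blind guess of 19.0 kcal/mol for the barrier was 5.5 kcal/mol too low. The path was traced from a single initial conformer.

For the bonds, GFN2-xTB provided both the charges and the Wiberg bond orders. The saddle point carries a bond order of 0.36 for N8-C3 at the saddle point beside a bond order of 0.51 for C3-Br2. Its geometry has N8-C3-Br2 at 159° in the transition structure. The substrate has given up charge at the transition state, and the bromoethane has taken up charge at the transition state.

On the carbon-bromine side, the calculation yields C3-Br2 at 1.95 Å at the start of the path and C3-Br2 at 2.57 Å in the transition state. The forecast of 2.50 Å for C3-Br2 was 0.07 Å too short. On the carbon-nitrogen side, the optimised structures have N8-C3 measuring 1.52 Å at the product end and N8-C3 at 1.99 Å at the saddle. The forecast of 2.10 Å for N8-C3 turned out 0.11 Å too long. The potential was built to copy ωB97M-V/def2-TZVPD.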